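Two bonds have to be made in `CC[C:3](C)=[N+:5]=[N-:9].CC(=O)[C:6]#[CH:8]>>CC[C@@:3]1(C)[N:5]=[N:9][CH:8]=[C:6]1C(C)=O`: C3-C6 and N9-C8. No bond has to be broken outright: every pair of atoms bonded in the two partners is still bonded in the product. Two bonds change order as drawn: C3-N5 drops to a single bond and C6-C8 drops to a double bond. The partner `CC[C:3](C)=[N+:5]=[N-:9]` is a diazo compound. Its C3 carries a methyl and an ethyl group and is doubly bonded to N5, which bears the formal positive charge, and N9, at the end of the chain, bears the formal negative charge. The partner `[CH:8]#[C:6]C(C)=O` is an alkyne with an acetyl group on C6, and C8 is its terminal carbon, still carrying a hydrogen. The chain offers its two ends, C3 and N9, and the alkyne offers C6 and C8. Both new bonds belong to the same step, and at the saddle point the reacting atoms form a ring of five atoms: C3, C6, C8, N9 and N5. The pairing as drawn joins C3 to the acetyl-bearing carbon and N9 to the terminal carbon. The product `CC[C@@:3]1(C)[N:5]=[N:9][CH:8]=[C:6]1C(C)=O` is a neutral five-membered ring with no formal charge on any atom. In it, C3 has four single bonds, to the methyl group, the ethyl group, N5 and C6, so it is a stereocentre. The ring holds two double bonds, one between the two nitrogens and one between C6 and C8.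

Each number in a solvent rests on single points at the gas-phase geometries, in electronic energy at B3LYP-D3(BJ)/def2-SVP, and is set against the gas phase; the barrier is counted from the complex of the two partners; up to 0.5 kcal/mol counts as about the same. The calculation gives the step a barrier of 10.4 kcal/mol in the gas phase. The conductor-like model raises the barrier by 0.1 kcal/mol in acetonitrile and raises it by 0.1 kcal/mol in toluene: both count as about the same as in the gas phase. SMD raises the barrier by 0.3 kcal/mol in acetonitrile and raises it by 0.3 kcal/mol in toluene: both count as about the same as in the gas phase. Which of the two continuum models is used, the conductor-like one or SMD, moves the barrier by no more than 0.5 kcal/mol for either solvent. The acetyl group stays on C6 in every structure of the step. Charges are IAO charges. The labelled atoms are C3, the carbon bearing the methyl and ethyl groups, the inner nitrogen N5, the terminal nitrogen N9, the acetyl-bearing alkyne carbon C6 and the terminal alkyne carbon C8; at them C3-C6 and N9-C8 form, C3-N5 drops to a single bond, C6-C8 drops to a double bond, and N5-N9 is drawn as a double bond on both sides. The labelled atoms bear about as much charge, whatever its sign, at the transition state as at the reactant end of the path. Of every 100 steps computed alike whose labelled atoms bear about as much charge, signs aside, at the transition state, acetonitrile in the conductor-like model lowers the barrier in 48, leaves it about the same in 35 and raises it in 17: this step is one of the 35 with about the same barrier; in SMD acetonitrile leaves this step's barrier about the same.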